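Student: How high is the barrier for moving the isopropyl group in `[H]/N=C(/C=C\N)C(C)C` from one carbon to another, and what does the saddle point look like?

Tutor: Let me begin with what a forecaster thought who saw only the drawings. The forecaster reasoned that this is a shift of a saturated alkyl carbon from one terminus of a three-carbon frame to the other. It reasoned that the migrating carbon has no heteroatom substituent of its own to help it. The forecaster argued that this carbon would have to bridge both termini at once, and that the passage should be electronically disfavoured. The barrier should therefore be large, in the forecaster's view, and it expected a cost above that of a hydrogen shift of the same type.

On the look of the saddle point the forecaster reasoned from the two sides. The forecaster thought that the reactant enjoys conjugation between its two pi units, while the product was expected to pay for its cumulated pi system. The product should therefore lie above the reactant, and the transition state was expected to look like the product. The forecaster concluded that the new bond should be fairly short there, and that the old bond should be substantially stretched.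

Now read the drawings yourself. The labelled reaction is `[H]/N=[C:7](/[CH:8]=[CH:3]\N)[CH:4](C)C>>C[CH:4](C)[CH:3](N)[CH:8]=[C:7]=N`. In the reactant the isopropyl carbon C4 is bonded to the imine carbon C7; in the product it is bonded to C3, the carbon that bears the amino group. So C4-C3 forms and C4-C7 breaks. C8 sits between C7 and C3, so the four reacting atoms make a ring of four at the saddle point. In the product C7 is doubly bonded both to C8 and to nitrogen, and the C8-C3 double bond has become a single bond.

What about the geometry? The calculation gives C4-C3 at 2.36 Å and C4-C7 at 2.31 Å at the transition state. To say how much bonding goes with these distances we need a convention: bond orders are Wiberg bond orders in the IAO basis and charges are IAO charges, at B3LYP-D3(BJ)/def2-SVP on the data set's geometries. The migrating carbon then shows a C4-C3 bond order of 0.32 at the transition state and a C4-C7 bond order of 0.35. In the frame the calculation gives a C7-C8 bond order of 1.53 and a C8-C3 bond order of 1.20. On the share of change of each bond: C4-C3 stands at 32% of its change in bond order, and C4-C7 stands at 64% of its change in bond order. As an average, the two forming and breaking bonds have made 48% of their change in bond order on average.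

Next the energies, and again a convention comes before them: the level is B3LYP-D3/TZVP in the gas phase and the energies are given in electronic energy, unless something else is named; a barrier is counted from the reactant as the data set optimised it on its own. Bond orders and charges are ours, at B3LYP-D3(BJ)/def2-SVP on the geometries of the RGD1 data set; the energies are that set's own, at B3LYP-D3/TZVP; the set assigned the saddle point to this reaction with a trained classifier, and it reports no path followed from it at a DFT level. For the forward direction the calculation gives a barrier in electronic energy at B3LYP-D3/TZVP in the gas phase (above the reactant as the data set optimised it on its own) that comes to 81.2 kcal/mol. Between the two sides it gives a reaction energy of 16.4 kcal/mol in electronic energy at B3LYP-D3/TZVP in the gas phase (between the molecules of the two sides, each as the data set optimised it on its own). For the way back it gives a 64.8 kcal/mol reverse barrier in electronic energy at B3LYP-D3/TZVP in the gas phase (above the product as the data set optimised it on its own).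

Now the verdicts, item by item. On the barrier: the blind forecast of 52.0 kcal/mol for the barrier in electronic energy at B3LYP-D3/TZVP in the gas phase (above the reactant as the data set optimised it on its own) was 29.2 kcal/mol too low. On the forming bond: the blind forecast of 2.10 Å for C4-C3 at the transition state was 0.26 Å too short. On the breaking bond: the forecast of 2.30 Å for C4-C7 was 0.01 Å too short, which counts as a hit. On the character of the saddle point: the blind forecast that the transition state would be late does not hold: this is a central transition state.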